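Student: What happens, bond by bond, when these two molecules react: `C[C:9]#[N+:7][CH2-:6].C/[CH:1]=[CH:2]\[N+](=O)[O-]>>C[C:9]1=[N:7][CH2:6][C@H:2]([N+](=O)[O-])[C@@H:1]1C`?

Tutor: Start with the bonds. C9-C1 forms, C6-C2 forms, C9-N7 drops from a triple to a double bond, and C1-C2 drops to a single bond. The two new bonds close a five-membered ring, with a methyl group on each of two ring carbons and a nitro group on a third.

The step drawn here, read from left to right, is a 1,3-dipolar cycloaddition of a nitrile ylide to an alkene.

Let us name the molecules: partner A is `[CH2-:6][N+:7]#[C:9]C`, which bears C6, N7 and C9, and partner B is `C/[CH:1]=[CH:2]\[N+](=O)[O-]`, which bears C1 and C2. Now look at what sits on the reacting atoms. In partner A, C9 carries a methyl group and is triply bonded to N7, which bears a formal positive charge, while C6 is a methylene end with a formal negative charge. In partner B, C1 carries a methyl group, C2 carries the nitro group, and a double bond joins them. So the two ends of partner A differ, and so do the two ends of the double bond.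

That leaves several questions open. What does the transition state look like, and where between reactant and product does it lie? Which partner gives electrons to the other? How high is the barrier, and where does the step end?

Take the geometry. The optimised saddle point has C9-C1 at 2.32 Å and C6-C2 at 2.74 Å at the transition state. For comparison, the two ring bonds come to C9-C1 at 1.53 Å at the product end of the path and C6-C2 at 1.54 Å.

Now for the bonding: the charges are IAO charges and the bond orders are of Wiberg's kind, in the IAO basis, at B3LYP-D3(BJ)/def2-SVP. The new bonds stand at a C9-C1 bond order of 0.26 at the transition state and a C6-C2 bond order of 0.13. Put as progress, C9-C1 has covered 24% of the way to its product bond order, and C6-C2 has covered 12% of the way to its product bond order. The old double bond has a C1-C2 bond order of 1.58, and the link inside partner A has a C6-N7 bond order of 1.53. Where does that place the saddle point on the path? The two forming bonds have made 18% of their change in bond order on average, and this is an early transition state. The same structure carries a single imaginary frequency of 210i cm-1, and of the stretching of the two forming bonds in the imaginary mode, C9-C1 makes up 58%.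

Which way do the electrons go? Set the frontier orbitals of the two partners side by side: the gap from the HOMO of partner A to the LUMO of partner B at B3LYP-D3(BJ)/def2-SVP, 2.9 eV, is smaller than the gap from the HOMO of partner B to the LUMO of partner A at B3LYP-D3(BJ)/def2-SVP, 7.8 eV. As for the charge itself, partner A has given up 0.23 e of charge at the transition state, and partner B has taken up 0.23 e of charge at the transition state.

Now the height of the step. To be clear about the terms, here the level is ωB97M-V/def2-TZVP//B3LYP-D3(BJ)/def2-SVP in the gas phase, energies are told in electronic energy and a barrier is measured from the separated molecules, save where something else is named. The computed path has a barrier of 4.3 kcal/mol above the complex of the two partners, in electronic energy at ωB97M-V/def2-TZVP//B3LYP-D3(BJ)/def2-SVP in the gas phase. It also has a barrier of -1.1 kcal/mol above the separated molecules, in electronic energy at ωB97M-V/def2-TZVP//B3LYP-D3(BJ)/def2-SVP in the gas phase.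

The separated molecules first bind to a complex that lies 5.4 kcal/mol below them; the saddle point lies above that complex and below the separated molecules: hence the minus sign.

And where does the step end? It closes with a reaction energy of -80.7 kcal/mol between the separate, relaxed molecules of the two sides, in electronic energy at ωB97M-V/def2-TZVP//B3LYP-D3(BJ)/def2-SVP in the gas phase.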